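The question: which bonds change in the step `C/[N+:9]([CH2-:2])=[CH:8]/C#N.CCO[C:4]#[CH:5]>>CCO[C:4]1=[CH:5][C@H:8](C#N)[N:9](C)[CH2:2]1`, and how high is its barrier?

The step drawn here, read from left to right, is a 1,3-dipolar cycloaddition of an azomethine ylide to an alkyne.

In the ylide `C/[N+:9]([CH2-:2])=[CH:8]/C#N`, N9 stands between the two reacting carbons and carries a methyl group and the formal positive charge. C2 is a methylene end, attached to N9, with two hydrogens and the formal negative charge. C8 is joined to N9 by the double bond as drawn, and it bears one hydrogen and the cyano group. The three atoms C2, N9 and C8 make up the chain that the alkyne bridges. In the alkyne `CCO[C:4]#[CH:5]`, the triple bond joins C4 and C5. C4 bears the ethoxy group through its oxygen, and C5 is the terminal carbon with one hydrogen. Neither molecule holds a ring as drawn.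

Two bonds form, each between an end of the chain and an end of the triple bond. C8-C5 forms between the cyano-bearing carbon and the terminal alkyne carbon. C2-C4 forms between the methylene end and the ethoxy-bearing carbon. C5-C4 drops from a triple to a double bond, and C8-N9 drops from a double to a single bond.

The product `CCO[C:4]1=[CH:5][C@H:8](C#N)[N:9](C)[CH2:2]1` holds a new five-membered ring of C2, C4, C5, C8 and N9. In it, N9 bears the methyl group and no formal charge, C2 is a ring methylene, C4 bears the ethoxy group on the ring double bond, C5 bears its hydrogen on that same double bond, and C8 is a stereocentre with its hydrogen and the cyano group.

Barriers from the complex of the two partners, in electronic energy, in the gas phase, on geometries optimised at B3LYP-D3(BJ)/def2-SVP. The two molecules first bind to a complex that lies 6.7 kcal/mol below them at B3LYP-D3(BJ)/def2-SVP; from the separated molecules the saddle point stands at 0.9 kcal/mol: the barriers here count from the complex, where the climb starts. The depth of the complex is no sharp number here: in a double-zeta basis close partners borrow each other's basis functions, and that lowers both the complex and the transition state by a few kcal/mol against the separated molecules. The barrier of this step: 7.6 kcal/mol at B3LYP-D3(BJ)/def2-SVP; 8.4 kcal/mol at ωB97M-V/def2-TZVP; the move, +0.8 kcal/mol. Its class, 137 steps computed alike, has a median of +1.1 kcal/mol for that change, with eight of ten from 0.0 kcal/mol to +1.7 kcal/mol: this step lies inside that span. Add the class's median to a barrier at B3LYP-D3(BJ)/def2-SVP: in eight of ten or more of these steps the sum lay within 1.1 kcal/mol of the barrier at ωB97M-V/def2-TZVP; on a next step of the class allow for as much. On this step itself 7.6 kcal/mol with the median added gives 8.7 kcal/mol, 0.3 kcal/mol from the 8.4 kcal/mol at ωB97M-V/def2-TZVP: within that allowance; with nothing added the two barriers lie 0.8 kcal/mol apart; this step is itself among the 137 steps counted.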